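The groups at the reacting atoms can be read off the reaction as drawn: `C[C:2](=[O:4])[C:8](C1CCCC1)=[C:5]=[O:10].C[CH:1]=[O:3]>>C[C:2]1=[C:8](C2CCCC2)[C:5](=[O:10])[O:3][C@@H:1](C)[O:4]1`. The step drawn here, read from left to right, is a [4+2] cycloaddition of an alpha-oxoketene with a carbonyl compound to a 1,3-dioxin-4-one. In the oxoketene `C[C:2](=[O:4])[C:8](=[C:5]=[O:10])C1CCCC1`, C5 is the ketene carbon, doubly bonded to O10 and to C8. C8 carries a cyclopentyl group and is joined by a single bond to C2, the carbonyl carbon of an acetyl group, with O4 as its oxygen and a methyl group as its other substituent. The aldehyde `C[CH:1]=[O:3]` is acetaldehyde: C1 bears a hydrogen and a methyl group and is doubly bonded to O3. Two bonds form, O4-C1 and C5-O3, and a six-membered ring closes through C2, C8, C5, O3, C1 and O4. C2-C8 rises to a double bond. O4-C2, C8-C5 and C1-O3 each drop to a single bond. In the product `C[C:2]1=[C:8](C2CCCC2)[C:5](=[O:10])[O:3][C@@H:1](C)[O:4]1`, C1 carries O3, O4, a hydrogen and a methyl group, and the drawing gives it a defined configuration. Every structure stays as optimised in the gas phase; a solvent model changes the energy alone; barriers are told in electronic energy, at B3LYP-D3(BJ)/def2-SVP; every barrier is taken from the separated molecules. This step has a barrier of 2.9 kcal/mol in the gas phase and one of 5.5 kcal/mol in a conductor-like polarizable continuum model of acetonitrile: the change of medium shifts the barrier by +2.6 kcal/mol. In the class as counted, 86 steps, this change of medium moves the barrier by +2.6 kcal/mol in the median; +1.2 kcal/mol to +3.4 kcal/mol covers eight of ten steps; this step, itself counted, lies within that span. With a further step of the class in view, add 2.6 kcal/mol to its barrier in the gas phase to estimate the one in the conductor-like model of acetonitrile; that estimate has a margin of 1.4 kcal/mol, the span's greatest distance from the median; such a margin leaves the continuum model's own error aside; the margin of this class is larger than half of its median shift (1.4 kcal/mol against 2.6 kcal/mol): in eight of ten counted steps the barrier shifts the same way, by +1.2 kcal/mol at one end and +3.4 kcal/mol at the other. For the step at hand, 2.9 kcal/mol plus 2.6 kcal/mol gives 5.5 kcal/mol, the very value computed in the conductor-like model of acetonitrile, to the tenth; had nothing been added, 2.6 kcal/mol would lie between the two.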